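Look first at what hangs on the reacting atoms. In `CS(=O)(=O)/[CH:2]=[CH:1]/C` the alkene carbon C2 carries the methylsulfonyl group and its neighbour C1 carries a methyl group, the two lying trans across the double bond. The other partner, `[CH2:4]=[N+:8]=[N-:9]`, offers a methylene end, C4, and a terminal nitrogen, N9, with N8 between them. Two bonds form: C4-C2 is a new bond and N9-C1 is a new bond, which closes the ring of `CS(=O)(=O)[C@@H:2]1[CH2:4][N:8]=[N:9][C@H:1]1C`. At the transition state the reacting atoms form a ring of five.

The forecaster reasoned that the sulfonyl group would pull the barrier down against a plain alkene. It thought that the methyl group on the alkene would push it back up somewhat. For the reaction energy the forecaster argued that two pi bonds would be traded for two sigma bonds in an unstressed ring, and it expected the product to lie a long way below the starting materials.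

Before any energy is quoted, its conventions need fixing: the level is ωB97M-V/def2-TZVP//B3LYP-D3(BJ)/def2-SVP in the gas phase and the energies are given in electronic energy, unless something else is named; a barrier is counted from the separated molecules. For this saddle point the calculation gives a 10.6 kcal/mol barrier in electronic energy above the separated molecules at ωB97M-V/def2-TZVP//B3LYP-D3(BJ)/def2-SVP in the gas phase. On the height of the climb, the blind forecast of 13.0 kcal/mol for the barrier in electronic energy above the separated molecules at ωB97M-V/def2-TZVP//B3LYP-D3(BJ)/def2-SVP in the gas phase lies 2.4 kcal/mol over the calculated value. The product side comes out with a reaction energy in electronic energy between the separate, relaxed molecules of the two sides at ωB97M-V/def2-TZVP//B3LYP-D3(BJ)/def2-SVP in the gas phase that comes to -40.3 kcal/mol. The blind forecast of -36.0 kcal/mol for the reaction energy in electronic energy between the separate, relaxed molecules of the two sides at ωB97M-V/def2-TZVP//B3LYP-D3(BJ)/def2-SVP in the gas phase lies 4.3 kcal/mol over the calculated value.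

Where does the count start? The two partners can stick to one another before they react, and from that starting point the same saddle point shows a 15.7 kcal/mol barrier in electronic energy above the complex of the two partners at ωB97M-V/def2-TZVP//B3LYP-D3(BJ)/def2-SVP in the gas phase.

Next, the method. Keeping the structures fixed, on the geometries optimised at B3LYP-D3(BJ)/def2-SVP, the saddle point's and those of the minima on both sides, the barrier in electronic energy above the separated molecules in the gas phase comes to 5.1 kcal/mol at B3LYP-D3(BJ)/def2-SVP, 13.3 kcal/mol at B3LYP/6-31G(d), 11.5 kcal/mol at M06-2X/def2-TZVP, 11.0 kcal/mol at ωB97X-D/6-311+G(d,p) and 10.6 kcal/mol at ωB97M-V/def2-TZVP. Against the level of the geometry, in electronic energy in the gas phase, the change from B3LYP-D3(BJ)/def2-SVP to B3LYP/6-31G(d)//B3LYP-D3(BJ)/def2-SVP raises the barrier, counted from the separated molecules, by 8.2 kcal/mol. Likewise, in electronic energy in the gas phase, the change from B3LYP-D3(BJ)/def2-SVP to M06-2X/def2-TZVP//B3LYP-D3(BJ)/def2-SVP raises the barrier, counted from the separated molecules, by 6.4 kcal/mol, and in electronic energy in the gas phase, the change from B3LYP-D3(BJ)/def2-SVP to ωB97X-D/6-311+G(d,p)//B3LYP-D3(BJ)/def2-SVP raises the barrier, counted from the separated molecules, by 5.9 kcal/mol.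

The surroundings come as the final variable. For the polar medium, going from the gas phase to a conductor-like polarizable continuum model of acetonitrile at B3LYP-D3(BJ)/def2-SVP, in electronic energy, raises the barrier, counted from the separated molecules, by 2.3 kcal/mol, while going from the gas phase to the SMD (solvation model based on density) continuum model of acetonitrile at B3LYP-D3(BJ)/def2-SVP, in electronic energy, raises the barrier, counted from the separated molecules, by 1.3 kcal/mol. For the other medium, going from the gas phase to a conductor-like polarizable continuum model of toluene at B3LYP-D3(BJ)/def2-SVP, in electronic energy, raises the barrier, counted from the separated molecules, by 1.3 kcal/mol, and going from the gas phase to the SMD (solvation model based on density) continuum model of toluene at B3LYP-D3(BJ)/def2-SVP, in electronic energy, moves the barrier, counted from the separated molecules, by 0.5 kcal/mol, which counts as about the same.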